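What barrier does the step `C=[CH:5][O:4][NH:3][C:9](C)=O>>C=[CH:5][N@@H+:3]([O-:4])[C:9](C)=O` carry in two kinds of calculation, and what is to be allowed for on a next step of its class? The bond N3-C5 has to be made and the bond C5-O4 has to be broken. What changes in this step is this: a carbon-nitrogen bond forms and a carbon-oxygen bond breaks; the class of this step holds steps that start from one molecule, taken from two public data sets and computed anew, that share one pattern of such changes with it. For the class it counts which bonds change and which of them share an atom, nothing else in the molecule; no member has more than 10 non-hydrogen atoms.

The reactant is an uncharged open chain. At one end stands a vinyl group, attached through C5, which bears one hydrogen and is doubly bonded to a methylene end. C5 is joined to O4, and O4 is joined to N3, so O4 has two neighbours in the reactant. N3 has three neighbours: O4, one hydrogen and C9. C9 is the carbonyl carbon of an acetyl group, bearing a carbonyl oxygen and a methyl group. The reacting carbon C5 has to pass from O4 to the adjacent atom N3, which places the vinyl group on nitrogen. In the product, the new bond N3-C5 gives N3 four different substituents, namely O4, C5, C9 and its hydrogen, and N3 bears a formal positive charge. O4 now has N3 as its one neighbour and bears a formal negative charge.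

Both barriers are electronic energies in the gas phase, counted from the minimum at the reactant end of the path, on geometries from B3LYP-D3(BJ)/def2-SVP. The barrier of this step: 63.6 kcal/mol at B3LYP-D3(BJ)/def2-SVP; 61.9 kcal/mol at ωB97M-V/def2-TZVP; the move, -1.7 kcal/mol. Of its class 120 steps are computed alike: for them that move has a median of -0.6 kcal/mol, and eight of ten lie between -2.1 kcal/mol and +3.6 kcal/mol: this step lies inside that span. The class's median move, -0.6 kcal/mol, is smaller than the allowance, so it is the allowance that counts; take the barrier at B3LYP-D3(BJ)/def2-SVP of a next step computed alike and add the median of its class; the barrier at ωB97M-V/def2-TZVP should lie within 4.2 kcal/mol of that: it held in eight of ten or more of these steps. Taken as it is, this step's barrier at B3LYP-D3(BJ)/def2-SVP misses the one at ωB97M-V/def2-TZVP by 1.7 kcal/mol; the sum with the median, 63.0 kcal/mol, is 1.1 kcal/mol off, within the allowance. This step belongs to the 120 steps counted.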